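`C/[N+:2]([CH2-:3])=[CH:1]/[C:6](C)=O.c1ccc([C:5]#[CH:7])nc1>>C[N:2]1[CH2:3][CH:7]=[C:5](c2ccccn2)[C@H:1]1[C:6](C)=O`

`C/[N+:2]([CH2-:3])=[CH:1]/[C:6](C)=O.OC[C:5]#[CH:7]>>C[N:2]1[CH2:3][CH:7]=[C:5](CO)[C@@H:1]1[C:6](C)=O`

The pair shown is made of two reactions of a single class: each time, from left to right as drawn, a 1,3-dipolar cycloaddition of an azomethine ylide to an alkyne.

A single group separates the two reactions: the 2-pyridyl member has a 2-pyridyl group on C5 where the hydroxymethyl member has a hydroxymethyl group. On the left-hand side of each stand two molecules. One is the azomethine ylide, common to both members: its nitrogen N2 bears a methyl group and a positive formal charge, C3, bonded to N2, is a methylene end with a negative formal charge, and C1, double-bonded to N2, carries the acetyl group through C6. The other is a terminal alkyne, with C7 as its hydrogen-bearing end and C5 as the carbon that holds the varied group. On the right-hand side of each stands one molecule, with a five-membered ring that contains one nitrogen, and with no formal charges. Two bonds are new there: C1-C5 and C3-C7. No pair of atoms bonded on the left-hand side is parted on the right-hand side. The triple bond C5-C7 drops to a double bond, and the double bond from the nitrogen to C1 stands as a single bond in the product. The varied group sits directly on C5 on both sides, an atom whose bonds change. In the 2-pyridyl member C5 is bonded to the pyridine carbon beside the ring nitrogen; in the hydroxymethyl member C5 is bonded to a methylene carbon, and the hydroxyl group sits one atom further off.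

Reactants and products keep the structures optimised at B3LYP-D3(BJ)/def2-SVP, at whichever level their energy is computed; both reaction energies are defined alike: the difference between the separate, relaxed molecules of the two sides, with the left-hand side subtracted; which member has the lower, that is the more negative, reaction energy is said only for differences above 1.0 kcal/mol; the reaction energies compared are electronic ones, for the gas phase.

At B3LYP-D3(BJ)/def2-SVP, -73.5 kcal/mol is computed as the reaction energy of the 2-pyridyl member, -74.8 kcal/mol as that of the hydroxymethyl member; the difference comes to 1.3 kcal/mol, and the lower value belongs to the hydroxymethyl member.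

Taken at B3LYP-D3(BJ)/def2-TZVP, the reaction energy is -64.9 kcal/mol in the 2-pyridyl member's case and -65.3 kcal/mol in the hydroxymethyl member's, 0.4 kcal/mol from each other: no lower member is named.

The hydroxymethyl member's reaction energy less the 2-pyridyl member's equals the energy of an exchange on paper, in which the hydroxymethyl member's reaction runs forwards and the 2-pyridyl member's backwards.

From B3LYP-D3(BJ)/def2-SVP to B3LYP-D3(BJ)/def2-TZVP, +8.6 kcal/mol is the shift of the 2-pyridyl member's reaction energy and +9.5 kcal/mol that of the hydroxymethyl member's: the difference goes from -1.3 kcal/mol to -0.4 kcal/mol, a change of 0.9 kcal/mol.

For this class the count runs over 876 pairs, which draw on 582 reactions: the median sizes are 7.4 kcal/mol for the shift of a reaction energy and 0.4 kcal/mol for the change of a difference; in eight pairs out of ten the change stays at 0.9 kcal/mol or less; ranking is possible at B3LYP-D3(BJ)/def2-SVP for 763 pairs: at B3LYP-D3(BJ)/def2-TZVP the ranking comes out the same in 738, opposite in none, too close to call in 25; this pair is one of the pairs counted for the class.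

In the case of one more pair from this class, estimate the difference at B3LYP-D3(BJ)/def2-TZVP by the one at B3LYP-D3(BJ)/def2-SVP; eight times out of ten the two lie within 0.9 kcal/mol; the lower member stays the lower in 738 of 763 pairs that can be ranked; one reaction energy alone shifts by 7.4 kcal/mol in the median, at least double the 0.4 kcal/mol of a difference; the accuracy of either level is not what these counts test.

The rule, applied to this pair, misses by 0.9 kcal/mol, within the 0.9 kcal/mol allowed; the ranking that can be given at B3LYP-D3(BJ)/def2-SVP, with the hydroxymethyl member lower, is too close to call at B3LYP-D3(BJ)/def2-TZVP.

How often such an estimate holds was counted on some computed cases of the class; for further cases it may hold less often.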